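Question: which bonds does this step make and break, and what sits at its reacting atoms?

The alkyne `C[C:1]#[CH:9]` has a methyl group on C1 and one hydrogen on C9, its terminal carbon. The sulfenic acid `c1cc([S:6][OH:3])ccn1` has S6 bonded to O3, which bears H3, and to a pyridine ring, at the ring carbon opposite the nitrogen. On the product side stands the vinyl sulfoxide `C[C:1](=[CH2:9])[S@:6](c1ccncc1)=[O:3]`. As drawn, from left to right, this step is a syn addition of a sulfenic acid to an alkyne over five centres, giving the vinyl sulfoxide.

Two bonds are new and one is gone. C1-S6 is new and joins the methyl-bearing carbon of the alkyne to sulfur. C9-H3 is new as well, at the terminal carbon. O3-H3 is gone, as H3 passes from O3 to C9. C9-C1 is drawn triple in the alkyne and double in the product. C1 now carries the methyl group, S6 and C9, and C9 is a methylene end with two hydrogens, one of them the former H3. S6 carries the pyridine ring, C1 and O3, and it is drawn with a defined configuration. The sulfur-oxygen link, drawn single in the acid, is drawn double in the sulfoxide, and O3 bears no hydrogen there.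

Both levels are run on one set of geometries, from B3LYP-D3(BJ)/def2-SVP; a reaction energy is the difference between the separate, relaxed molecules of the two sides; electronic energies in the gas phase are used throughout. This step's reaction energy reads -22.9 kcal/mol at B3LYP-D3(BJ)/def2-SVP and -29.1 kcal/mol at B3LYP-D3(BJ)/def2-TZVP: a shift of -6.2 kcal/mol. In this class, with 289 steps counted, the median shift is -5.9 kcal/mol, with eight of ten between -6.6 kcal/mol and -4.5 kcal/mol; this step, one of those counted, lies inside that span. For a further step in this class, take 5.9 kcal/mol off the value at B3LYP-D3(BJ)/def2-SVP, and the result estimates its reaction energy at B3LYP-D3(BJ)/def2-TZVP, allowing 1.4 kcal/mol (how far the span above reaches from its median); such a margin covers the move from one level to the other and says nothing of the error left at the second. This step by the rule: -22.9 kcal/mol less 5.9 kcal/mol comes to -28.8 kcal/mol; the calculation at B3LYP-D3(BJ)/def2-TZVP has -29.1 kcal/mol, a gap of 0.3 kcal/mol, inside the margin.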